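Let us put the structures on the board: `c1(F)c([C@@H]2[CH2:4][C@@H:9]([C@](C)(CO)O2)[O:1][C:3](C)=[O:6])ccc(N)c1>>C[C:3](=[O:1])[OH:6].[CH:4]1=[CH:9][C@](C)(CO)O[C@@H]1c1ccc(cc1F)N`. C9 carries the acetate oxygen O1, and C3 is the acetate carbon with its carbonyl oxygen O6. On one side C9 is bonded to the ring carbon that bears a methyl group, a hydroxymethyl group and the ring oxygen. On the other side it is bonded to C4. C4 is a ring carbon with H4 on it, and its other neighbour bears the fluorinated aminophenyl ring. The ring of the reactant has five members.

In kind, the step is a loss of acetic acid from an acetate.

Reading the drawing, we see that O6-H4 forms, while O1-C9 and C4-H4 break. C3-O6 drops to a single bond, C3-O1 turns into a double bond and C9-C4 becomes a double bond. GFN2-xTB provided the Wiberg bond orders.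

Now we ask what the structures alone suggest. The forecaster pictured O6 reaching across to H4 in a cyclic transition state. The forecaster reasoned that O1-C9 should stretch well ahead of the hydrogen transfer, with partial positive charge on C9 and partial negative charge on the acetate unit. The forecaster argued that this charge would make O6 basic enough to remove the proton. The forecaster judged that a secondary C9 should help relative to a primary ester. The forecaster thought that the quaternary neighbour of C9 would disfavour positive charge there, and that ring eclipsing would help a little. The forecaster concluded that these effects should leave the barrier slightly above that of simple secondary acetates. The forecaster expected a long O1-C9 because the charge separation should be substantial. H4 should sit roughly central between C4 and O6.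

Now we set the pictures side by side. In the reactant we have O1-C9 at 1.45 Å at the start of the path and C4-H4 measuring 1.09 Å at the reactant end. In the product acetic acid we find O6-H4 measuring 0.98 Å in the path's last minimum. The saddle point shows O6-H4 at 1.35 Å and O1-C9 at 2.07 Å and C4-H4 at 1.29 Å. The forecast of 1.28 Å for O6-H4 is 0.07 Å shorter than the calculated value. Turning to the carbon-oxygen bond, the guess of 2.15 Å for O1-C9 is 0.08 Å longer than the calculated value.

The same saddle point carries O6-H4 with a bond order of 0.33, O1-C9 with a bond order of 0.27 and C4-H4 with a bond order of 0.48. Around C3 and in the ring we read C3-O6 with a bond order of 1.44, C3-O1 with a bond order of 1.46 and C9-C4 with a bond order of 1.38.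

How high is the barrier? Energies are gas-phase electronic energy, counted from the path's first minimum. OrbMol v2 (a neural network potential) gave both geometries and energies. The potential imitates ωB97M-V in def2-TZVPD. Electronic energies were corrected by a small network taught on like steps at the potential's target DFT level. The computation returns a barrier that comes to 42.7 kcal/mol. The blind forecast of 50.0 kcal/mol for the barrier lies 7.3 kcal/mol over the calculated value. The step comes with a 3.5 kcal/mol reaction energy, between the two end minima, with the products still together as one complex. One starting conformer underlies the barrier. The electronic energies contain no zero-point energy, and a hydrogen moves in this step. Not drawn is a hydrogen bond at all three points, from a hydroxyl hydrogen to O1.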